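`COC(=O)C[C@@:7]1(C(F)(F)F)[CH2:2][C:9](=O)[O:4]1>>COC(=O)C[C:7](C(F)(F)F)=[O:4].O=[C:9]=[CH2:2]`

`O=C(C(F)(F)F)[C@:7]1(C(F)(F)F)[CH2:2][C:9](=O)[O:4]1>>O=[C:9]=[CH2:2].O=C(C(F)(F)F)[C:7](C(F)(F)F)=[O:4]`

The two reactions shown share their class: either one, taken from left to right as drawn, is a [2+2] cycloreversion of a beta-lactone to a ketene and a carbonyl compound.

The single change between the two structures is the group on C7: the (methoxycarbonyl)methyl member has a methylene carbon there that bears a methyl ester, and the trifluoroacetyl member has a ketone carbonyl carbon that bears a trifluoromethyl group. Each left-hand side is one molecule, a beta-lactone with a four-membered ring. The ring runs from C7 through C2 and C9 to O4 and back to C7; C2 is a methylene carbon, C9 carries the lactone's carbonyl oxygen, and C7 also carries a trifluoromethyl group. Each right-hand side is two molecules. One is ketene, built from C2 and C9, and it is the product common to both members. The other contains C7 and O4 as a ketone: a trifluoromethyl ketone with an ester-bearing methylene group in the (methoxycarbonyl)methyl member, and a diketone with two directly bonded carbonyl carbons in the trifluoroacetyl member. The bonds C2-C7 and O4-C9 are gone on the right-hand side. C2-C9 rises to a double bond, and C7-O4 rises to a double bond. The changed group is bonded directly to C7, an atom whose bonds change, on both sides of the reaction. In the (methoxycarbonyl)methyl member, the ester carbonyl stands one carbon away from C7; in the trifluoroacetyl member, the group's carbonyl carbon is itself the atom bonded to C7.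

What is compared throughout is the electronic reaction energy in the gas phase; reaction energies are ranked with their signs, the more negative being the lower, and not ranked at 1.0 kcal/mol or less apart; the structures of reactants and products were optimised once, at B3LYP-D3(BJ)/def2-SVP, and both levels use them; for both members the reaction energy is taken between the separate, relaxed molecules of the two sides, right-hand side less left-hand side. The (methoxycarbonyl)methyl member has a reaction energy of 36.0 kcal/mol at B3LYP-D3(BJ)/def2-SVP, the trifluoroacetyl member one of 37.5 kcal/mol; the (methoxycarbonyl)methyl member's reaction energy is the lower of the two, by 1.5 kcal/mol. The (methoxycarbonyl)methyl member's reaction energy at ωB97M-V/def2-TZVP amounts to 36.0 kcal/mol, the trifluoroacetyl member's to 37.3 kcal/mol; the (methoxycarbonyl)methyl member's reaction energy is the lower of the two, by 1.3 kcal/mol. The difference, the trifluoroacetyl member's reaction energy less the (methoxycarbonyl)methyl member's, is what a formal exchange would cost or give: the trifluoroacetyl member's reaction forwards together with the (methoxycarbonyl)methyl member's backwards. On going from B3LYP-D3(BJ)/def2-SVP to ωB97M-V/def2-TZVP the reaction energy of the (methoxycarbonyl)methyl member shifts by 0.0 kcal/mol, the one of the trifluoroacetyl member by -0.2 kcal/mol; the difference between the two changes by 0.2 kcal/mol, from +1.5 kcal/mol to +1.3 kcal/mol. From 138 reactions of this class 170 pairs were formed and counted: signs aside, the median is 1.0 kcal/mol for a reaction energy's shift and 0.8 kcal/mol for a difference's change, and 1.4 kcal/mol bounds the change in eight pairs out of ten; 136 pairs can be ranked at B3LYP-D3(BJ)/def2-SVP, and at ωB97M-V/def2-TZVP the ranking is unchanged in 126, reversed in none and lost, as too close, in 10; this pair was itself counted. For a pair of the class that was not counted, the difference at B3LYP-D3(BJ)/def2-SVP is kept as the estimate at ωB97M-V/def2-TZVP, with 1.4 kcal/mol either way covering eight cases out of ten; the lower member stays the lower in 126 of 136 pairs that can be ranked; the 0.8 kcal/mol of a difference compares with 1.0 kcal/mol for a reaction energy on its own: larger, though not double; the 1.4 kcal/mol reflects how the differences scatter, not how accurate either level is. For this pair the rule is off by 0.2 kcal/mol, a miss within the 1.4 kcal/mol that covers eight pairs in ten; at B3LYP-D3(BJ)/def2-SVP as at ωB97M-V/def2-TZVP, the lower reaction energy belongs to the (methoxycarbonyl)methyl member.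

How often such an estimate holds was counted on some computed cases of the class; for further cases it may hold less often.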